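How high is the barrier when this nitrile oxide adds to the double bond of the methoxy cyclopentenone, and how far does that height differ from one surrounding to another?

The ring of atoms in which the bonds change can be read from the reaction as drawn: `CC[C:9]#[N+:5][O-:8].CO[C:2]1=[CH:6]CCC1=O>>CC[C:9]1=[N:5][O:8][C@@:2]2(OC)C(=O)CC[C@@H:6]12`. At the saddle point that ring holds five reacting atoms: C9, N5 and O8 from the nitrile oxide, C2 and C6 from the cyclopentenone. Let us walk round it slowly, one molecule at a time.

In the nitrile oxide, C9 carries an ethyl group and is triply bonded to N5. N5 bears a formal plus charge and is singly bonded to O8, which bears a formal minus charge. So the chain C9, N5, O8 has two ends, a carbon and an oxygen, and both are open to a new bond.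

The second molecule is a five-membered carbon ring with a ketone group. C2 stands next to the ketone carbon and bears the methoxy group. C2 is double-bonded to C6, and C6 bears one hydrogen; two methylene groups lead from C6 round to the ketone carbon. The double bond offers the other two ends.

Now look at where these ends stand in the product. C9 is bonded to C6 there, and O8 is bonded to C2, so two bonds form, C9-C6 and O8-C2. C2 therefore holds two oxygens in the product, O8 and the methoxy oxygen. C2 and C6 are shared by the old carbon ring and the new ring that runs through N5 and O8. The ketone group, the methoxy group and the ethyl group all stay as they were, and the product carries no formal charge. That is the whole step as drawn; next comes its height.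

Energies are electronic, at B3LYP-D3(BJ)/def2-SVP; the barrier is counted from the complex of the two partners; each number in a solvent rests on single points at the gas-phase geometries and is set against the gas phase; 0.5 kcal/mol or less counts as about the same. The calculation finds a barrier of 10.8 kcal/mol in the gas phase for this step. With the conductor-like model, acetonitrile raises the barrier by 0.9 kcal/mol; toluene raises it by 0.5 kcal/mol: the second counts as about the same as in the gas phase. With SMD, acetonitrile raises the barrier by 1.1 kcal/mol; toluene raises it by 1.1 kcal/mol. Between the conductor-like model and SMD the barrier differs most for toluene: by 0.6 kcal/mol, SMD's being the higher. By charge is meant the IAO charge. The labelled atoms are the nitrile oxide's C9, N5 and O8 and the ring's C2 and C6: C9-C6 and O8-C2 form, C9-N5 drops to a double bond and C6-C2 drops to a single bond. At the transition state the labelled atoms bear about as much charge, signs aside, as at the reactant end of the path. Take 100 steps computed alike whose labelled atoms bear about as much charge, signs aside, at the transition state: acetonitrile in the conductor-like model lowers the barrier in 51 of them, leaves it about the same in 33 and raises it in 16; this step is among the 16 with the higher barrier; in SMD acetonitrile raises this step's barrier.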